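Start with the ring: at the saddle point of this step, six reacting atoms form a ring, and you can name them from the drawn reaction, `C=[C:5]=[CH2:2].CO[N:7]([C:8](=O)O)[CH3:3]>>C=[C:5]([C:8](=O)O)[CH3:2].CO[N:7]=[CH2:3]`. They are C2, C5, C8, N7, C3 and H3.

What changes around that ring? C2-H3 and C8-C5 form, while C3-H3 and N7-C8 break. C3-N7 rises to a double bond and C2-C5 drops to a single bond. The carboxyl group leaves N7 and ends up on C5, and H3 passes from C3 to C2.

Where do the structures come from? The saddle point and the minima on both sides were optimised at B3LYP-D3(BJ)/def2-SVP, in gas phase, and every other level here is a single point on those geometries. So two questions are open for you. How high is this barrier, and how far does the number differ from level to level?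

Before any energy, settle the convention: barriers are counted from the separated molecules; unless something else is named they are given in electronic energy, in the gas phase, at B3LYP-D3(BJ)/def2-SVP.

Take the shifts now. Begin with the dispersion term. At B3LYP-D3(BJ)/def2-SVP, in electronic energy, the D3(BJ) dispersion term lowers the barrier, counted from the separated molecules, by 7.7 kcal/mol. Then comes the second shift. In electronic energy in the gas phase, the change from B3LYP-D3(BJ)/def2-SVP to ωB97M-V/def2-TZVP//B3LYP-D3(BJ)/def2-SVP raises the barrier, counted from the separated molecules, by 9.6 kcal/mol.

And the barriers themselves? You start from a barrier in electronic energy above the separated molecules at B3LYP-D3(BJ)/def2-SVP in the gas phase that comes to 51.5 kcal/mol. Next in line stands a barrier in electronic energy above the separated molecules at B3LYP/def2-SVP//B3LYP-D3(BJ)/def2-SVP in the gas phase that comes to 59.2 kcal/mol. The last entry is a barrier in electronic energy above the separated molecules at ωB97M-V/def2-TZVP//B3LYP-D3(BJ)/def2-SVP in the gas phase that comes to 61.2 kcal/mol.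

Now the reaction energies, in the same order of levels. You start from a reaction energy of -18.8 kcal/mol in electronic energy between the separate, relaxed molecules of the two sides at B3LYP-D3(BJ)/def2-SVP in the gas phase. Next in line stands a reaction energy of -18.8 kcal/mol in electronic energy between the separate, relaxed molecules of the two sides at B3LYP/def2-SVP//B3LYP-D3(BJ)/def2-SVP in the gas phase. The last entry is a reaction energy of -19.7 kcal/mol in electronic energy between the separate, relaxed molecules of the two sides at ωB97M-V/def2-TZVP//B3LYP-D3(BJ)/def2-SVP in the gas phase.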